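In `C[C:6]#[N+:8][CH-:7]/[C:5](C)=[C:9](/c1ccc(Br)cc1)[CH3:10]>>C/[CH:6]=[N:8]/[CH:7]=[C:5](/C)[C:9](c1ccc(Br)cc1)=[CH2:10]`, the nitrile carbon C6 carries a methyl group, and the methyl carbon C10, which holds H10, sits on C9 beside a para-bromophenyl group on the same atom. As drawn, from left to right, this step is a [1,6] shift of hydrogen from a methyl group, cis to the dipole on the far carbon of the vinyl group, to the nitrile carbon of a C-vinyl nitrile ylide, giving a 2-azatriene. The reactant `C[C:6]#[N+:8][CH-:7]/[C:5](C)=[C:9](\[CH3:10])c1ccc(Br)cc1` has a formal positive charge on N8 and a formal negative charge on C7, which bears one hydrogen and is bonded to N8 on one side and to C5 on the other. C5 carries a methyl group of its own and is doubly bonded to C9, and a carbon-nitrogen triple bond joins the nitrile carbon to the cationic nitrogen. The chain C10, C9, C5, C7, N8, C6 spans six atoms, with H10 on one end in the reactant and on the other end in the product. H10-C10 breaks and H10-C6 forms in the same step. C10-C9 rises to a double bond, C9-C5 drops to a single bond, and C5-C7 rises to a double bond. In the product `[CH2:10]=[C:9](/[C:5](C)=[CH:7]\[N:8]=[CH:6]\C)c1ccc(Br)cc1` the carbon-nitrogen bond at C6 is a double bond, C6 bears the former H10 beside its methyl group, C10 is a terminal methylene carbon, and neither N8 nor C7 carries a formal charge. Counted from the reactant at its lowest located minimum: electronic energies, gas phase, geometries from B3LYP-D3(BJ)/def2-SVP throughout. From B3LYP-D3(BJ)/def2-SVP to B3LYP-D3(BJ)/def2-TZVP this step's barrier goes from 11.3 kcal/mol to 12.5 kcal/mol: by +1.2 kcal/mol. Over 166 steps of the class, computed alike, that change has a median of +1.4 kcal/mol; its middle eight tenths run from +1.1 kcal/mol to +1.7 kcal/mol: this step lies inside that span. For a next step computed alike expect the barrier at B3LYP-D3(BJ)/def2-TZVP within 0.3 kcal/mol of its barrier at B3LYP-D3(BJ)/def2-SVP plus the class's median: of the steps counted, eight of ten or more bear that out. This step's own barriers, 11.3 kcal/mol at B3LYP-D3(BJ)/def2-SVP and 12.5 kcal/mol at B3LYP-D3(BJ)/def2-TZVP, differ by 1.2 kcal/mol; the class's median added gives a sum of 12.7 kcal/mol, 0.2 kcal/mol away: within the allowance. This step belongs to the 166 steps counted.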